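On the ketene side of `C1CCC([C:6]([CH:1]=[C:7]=[O:3])=[O:9])C1.FC(F)(F)[CH:2]=[O:4]>>FC(F)(F)[C@H:2]1[O:9][C:6](C2CCCC2)=[CH:1][C:7](=[O:3])[O:4]1`, a cyclopentyl ring sits on C6, the carbon of the acyl group, and C1 links C6 to the ketene carbon C7, which carries O3. On the other side, C2 and O4 make up the carbonyl group of the aldehyde. Two bonds form, O9-C2 and C7-O4. C6-C1 rises to a double bond, and O9-C6 drops to a single bond, as do C1-C7 and C2-O4. The product `O=C1C=C(C2CCCC2)O[C@H](C(F)(F)F)O1` holds a six-membered ring.

One change separates the two reactions: the trifluoromethyl group on C2 of `[O:4]=[CH:2]C(F)(F)F` is a hydrogen on C2 of `[CH2:2]=[O:4]`. That position lies on a reacting atom, at the carbon end of the new bond O9-C2, and next to O4. The forecaster reasoned that the group would drain electron density from the carbonyl. It expected O4 to be a poorer partner for C7 and C2 to be a much better one for O9. The forecaster reasoned that bringing O9 onto C2 would be the costly part of the step because O9 would be the reluctant partner. It expected C7 to engage even a deactivated oxygen readily. The forecaster concluded that the activation of C2 would outweigh the loss at O4. It expected the trifluoromethyl member to have the lower barrier and guessed the width of the gap.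

In what follows, energies are given in electronic energy at ωB97M-V/def2-TZVP//B3LYP-D3(BJ)/def2-SVP in the gas phase, unless something else is named, and a barrier is counted from the separated molecules. As for the direction of the effect, the blind forecast that the trifluoromethyl member would have the lower barrier holds: the barrier in electronic energy above the separated molecules at ωB97M-V/def2-TZVP//B3LYP-D3(BJ)/def2-SVP in the gas phase for the hydrogen member, 3.3 kcal/mol, is higher than that for the trifluoromethyl member, 0.7 kcal/mol. The blind forecast of 3.0 kcal/mol for the gap by which the trifluoromethyl member would lie below the other, both barriers taken in electronic energy above the separated molecules at ωB97M-V/def2-TZVP//B3LYP-D3(BJ)/def2-SVP in the gas phase, came out 0.4 kcal/mol too large, which counts as a hit. Between the two members, the barrier in electronic energy above the separated molecules at ωB97M-V/def2-TZVP//B3LYP-D3(BJ)/def2-SVP in the gas phase of the trifluoromethyl member lies 2.6 kcal/mol below that of the hydrogen member.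

At the transition states the question goes to O9-C2, the bond that reaches the carbon bearing the varied group. For this bond, O9-C2 at the transition state of the hydrogen member, 2.18 Å, is longer than that bond at the transition state of the trifluoromethyl member, 1.98 Å. The other forming bond, C7-O4, reaches the oxygen beside that carbon. In the calculation, C7-O4 at the transition state of the hydrogen member, 2.19 Å, is longer than that bond at the transition state of the trifluoromethyl member, 2.12 Å. Each member can also be read on its own. O9-C2 at the transition state of the hydrogen member, 2.18 Å, and C7-O4, 2.19 Å, are about the same, while O9-C2 at the transition state of the trifluoromethyl member, 1.98 Å, is shorter than C7-O4, 2.12 Å.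

For the progress of the bonds, the bond orders are of Wiberg's kind, in the IAO basis, at B3LYP-D3(BJ)/def2-SVP. On that measure, the mean share of their change in bond order that the two forming bonds have made at the transition state of the trifluoromethyl member, 24%, is larger than that at the transition state of the hydrogen member, 16%. At the transition state of the hydrogen member, O9-C2 and C7-O4 are about equally far along. Evenness comes next: the synchronicity at the transition state of the hydrogen member, 0.97, is larger than that at the transition state of the trifluoromethyl member, 0.79. The calculation adds that the transition state is early in both members. Where the step ends is the remaining point: the reaction energy in electronic energy between the separate, relaxed molecules of the two sides at ωB97M-V/def2-TZVP//B3LYP-D3(BJ)/def2-SVP in the gas phase for the hydrogen member, -35.5 kcal/mol, and that for the trifluoromethyl member, -35.3 kcal/mol, are about the same.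

Does the O9-C2 distance at the transition state go along with the barrier in this pair?

In this pair the lower barrier in electronic energy above the separated molecules at ωB97M-V/def2-TZVP//B3LYP-D3(BJ)/def2-SVP in the gas phase goes with the shorter O9-C2 distance at the transition state.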